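`CS/[CH:8]=[CH:1]/[CH:7]=[CH2:9].C[C:5](C=O)=[CH2:3]`

Notes on this one, for later. Groups first. C8, one end of the chain of C8, C1, C7 and C9, carries a methylthio group, and C9 at the other end is a bare methylene. In the second molecule C5 bears a methyl group and a formyl group, and C3 is a bare methylene. The reaction as drawn: `CS/[CH:8]=[CH:1]/[CH:7]=[CH2:9].C[C:5](C=O)=[CH2:3]>>CS[C@@H:8]1[CH:1]=[CH:7][CH2:9][CH2:3][C@:5]1(C)C=O`. As drawn, from left to right, this step is a Diels-Alder reaction. Two bonds form, C9-C3 and C8-C5. C7-C1 rises to a double bond, while C9-C7, C1-C8 and C3-C5 each drop to a single bond. At the transition state the reacting atoms form a ring of six atoms, and its shape is endo, with the formyl group s-cis to the C3-C5 double bond.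

The forecaster reasoned that the sulfur on C8 should push electron density into the diene. The forecaster thought that the aldehyde on C5 should leave C3 as the electron-poor end. It reasoned that pairing C8 with C5 and C9 with C3 should suit both groups and should lower the barrier. The forecaster argued that the methyl group on C5 should work against this, with C5 becoming a quaternary carbon. It expected the barrier to sit below that of a plain pair without these groups. The forecaster reasoned that the step should run downhill, and it expected the quaternary carbon and the lost conjugation of sulfur with the diene to trim the energy released.

Before any number, the convention: unless something else is named, an energy here is an electronic energy at ωB97M-V/def2-TZVP on geometries from B3LYP-D3(BJ)/def2-SVP in the gas phase and a barrier is counted from the separated molecules. Now the height of the climb. For this saddle point the calculation gives a 15.4 kcal/mol barrier in electronic energy above the separated molecules at ωB97M-V/def2-TZVP//B3LYP-D3(BJ)/def2-SVP in the gas phase. The blind forecast of 17.0 kcal/mol for the barrier in electronic energy above the separated molecules at ωB97M-V/def2-TZVP//B3LYP-D3(BJ)/def2-SVP in the gas phase was 1.6 kcal/mol too high, which counts as a hit.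

From where else can the count start? From the complex of the two partners, the calculation has a 17.6 kcal/mol barrier in electronic energy above the complex of the two partners at ωB97M-V/def2-TZVP//B3LYP-D3(BJ)/def2-SVP in the gas phase. Counted from the complex of the two partners the barrier in electronic energy at B3LYP-D3(BJ)/def2-SVP in the gas phase is 5.0 kcal/mol higher than counted from the separated molecules. One caution: in a basis of this size each partner borrows the other's basis functions once the two are close, which lowers the complex and the transition state by a few kcal/mol against the separated molecules (basis-set superposition).

Next question: what happens on the same geometries with other methods? The barrier in electronic energy above the separated molecules in the gas phase, always with the saddle point and the minima on both sides as optimised at B3LYP-D3(BJ)/def2-SVP, comes to 6.9 kcal/mol at B3LYP-D3(BJ)/def2-SVP, 11.5 kcal/mol at B3LYP-D3(BJ)/def2-TZVP, 10.5 kcal/mol at M06-2X/6-31G(d), 5.4 kcal/mol at PBE0-D3(BJ)/def2-SVP and 15.4 kcal/mol at ωB97M-V/def2-TZVP. Shift by shift, going from B3LYP-D3(BJ)/def2-SVP to B3LYP-D3(BJ)/def2-TZVP//B3LYP-D3(BJ)/def2-SVP, in electronic energy in the gas phase, raises the barrier, counted from the separated molecules, by 4.6 kcal/mol. Then the second comparison: going from B3LYP-D3(BJ)/def2-SVP to M06-2X/6-31G(d)//B3LYP-D3(BJ)/def2-SVP, in electronic energy in the gas phase, raises the barrier, counted from the separated molecules, by 3.6 kcal/mol. And the third: going from B3LYP-D3(BJ)/def2-SVP to PBE0-D3(BJ)/def2-SVP//B3LYP-D3(BJ)/def2-SVP, in electronic energy in the gas phase, lowers the barrier, counted from the separated molecules, by 1.5 kcal/mol.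

Two continuum models for each of two solvents come last. Going from the gas phase to a conductor-like polarizable continuum model of acetonitrile at B3LYP-D3(BJ)/def2-SVP, in electronic energy, moves the barrier, counted from the separated molecules, by 0.3 kcal/mol: the two values count as about the same, and going from the gas phase to the SMD (solvation model based on density) continuum model of acetonitrile at B3LYP-D3(BJ)/def2-SVP, in electronic energy, moves the barrier, counted from the separated molecules, by 0.2 kcal/mol: the two values count as about the same. Then the other solvent: going from the gas phase to a conductor-like polarizable continuum model of toluene at B3LYP-D3(BJ)/def2-SVP, in electronic energy, moves the barrier, counted from the separated molecules, by 0.2 kcal/mol: the two values count as about the same, and going from the gas phase to the SMD (solvation model based on density) continuum model of toluene at B3LYP-D3(BJ)/def2-SVP, in electronic energy, moves the barrier, counted from the separated molecules, by 0.4 kcal/mol: the two values count as about the same.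

Where does the step lead? The path has a -38.9 kcal/mol reaction energy in electronic energy between the minima at the two ends of the path at ωB97M-V/def2-TZVP//B3LYP-D3(BJ)/def2-SVP in the gas phase. It also has a -34.6 kcal/mol reaction energy in electronic energy between the minima at the two ends of the path at B3LYP-D3(BJ)/def2-SVP in the gas phase. The step has a -41.1 kcal/mol reaction energy in electronic energy between the separate, relaxed molecules of the two sides at ωB97M-V/def2-TZVP//B3LYP-D3(BJ)/def2-SVP in the gas phase. The blind forecast of -38.0 kcal/mol for the reaction energy in electronic energy between the separate, relaxed molecules of the two sides at ωB97M-V/def2-TZVP//B3LYP-D3(BJ)/def2-SVP in the gas phase was 3.1 kcal/mol too high.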